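What does the transition state of the step `[CH2:4]=[NH+:5][CH2-:9].Clc1cccc([C:2]#[CH:6])c1>>Clc1cccc([C:2]2=[CH:6][CH2:4][NH:5][CH2:9]2)c1` look like, and how high is its barrier? The forecaster could see the structures, the bonds that change, the level of theory and the medium, and it saw no number of the calculation.

The step drawn here, read from left to right, is a 1,3-dipolar cycloaddition of an azomethine ylide to an alkyne. Partner A is `[CH2:4]=[NH+:5][CH2-:9]`, which bears C4, N5 and C9, and partner B is `[CH:6]#[C:2]c1cccc(Cl)c1`, which bears C2 and C6.

In partner A, C4 is double-bonded to N5, which bears the positive charge, and N5 is single-bonded to C9, which bears the negative charge. In partner B, C2 and C6 share the triple bond; C2 bears the meta-chlorophenyl ring and C6 bears a hydrogen. C4-C6 and C9-C2 form, and a ring of five atoms closes from C2, C6, C4, N5 and C9. C4-N5 drops to a single bond, and the drawn product keeps a double bond between C2 and C6.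

The forecaster reasoned that an ylide without stabilizing groups would be a high-lying dipole. It expected a strong orbital match with the alkyne, and it expected that match to keep the barrier from the complex low. The forecaster reasoned that the formation of two sigma bonds would make the step exothermic. It concluded that the transition state should be early, with both forming bonds still long. The forecaster expected the ylide to reach the unsubstituted carbon C6 most easily, because negative charge developing at C2 would spread into the aryl ring. It expected C4-C6 to be noticeably more advanced than C9-C2.

Now to the calculation. For the energies, the level is ωB97M-V/def2-TZVP//B3LYP-D3(BJ)/def2-SVP in the gas phase, the energies are given in electronic energy and a barrier is counted from the complex of the two partners, unless something else is named. The path has a single stage. Over the whole step the calculation finds a reaction energy of -84.6 kcal/mol between the minima at the two ends of the path, in electronic energy at ωB97M-V/def2-TZVP//B3LYP-D3(BJ)/def2-SVP in the gas phase. On the way there the step has to pass a barrier that comes to 3.4 kcal/mol above the complex of the two partners, in electronic energy at ωB97M-V/def2-TZVP//B3LYP-D3(BJ)/def2-SVP in the gas phase. The blind forecast of 7.0 kcal/mol for the barrier in electronic energy above the complex of the two partners at ωB97M-V/def2-TZVP//B3LYP-D3(BJ)/def2-SVP in the gas phase turned out 3.6 kcal/mol too high.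

On the cost of reaching that point, the electronic distortion energy of partner A at B3LYP-D3(BJ)/def2-SVP in the gas phase, 3.7 kcal/mol, and that of partner B, 4.5 kcal/mol, are about the same. Set against this stands an electronic interaction energy of -10.5 kcal/mol between the two distorted partners at the transition state at B3LYP-D3(BJ)/def2-SVP in the gas phase. Among the frontier orbitals, the gap from the HOMO of partner A to the LUMO of partner B at B3LYP-D3(BJ)/def2-SVP, 3.0 eV, is smaller than the gap from the HOMO of partner B to the LUMO of partner A at B3LYP-D3(BJ)/def2-SVP, 6.8 eV.

The geometry of the saddle point comes next. The optimised structure has C4-C6 at 2.44 Å at the transition state. The forecast of 2.25 Å for C4-C6 turned out 0.19 Å too short. At the aryl-bearing end of the alkyne the distance is C9-C2 at 2.64 Å. The forecast of 2.55 Å for C9-C2 turned out 0.09 Å too short, which counts as a hit. For scale, the path ends with C4-C6 at 1.51 Å at the product end of the path and C9-C2 at 1.52 Å.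

How far have the bonds come? Here by bond order is meant the Wiberg bond order in the IAO basis, by charge the IAO charge, at B3LYP-D3(BJ)/def2-SVP. C4-C6 has covered 19% of the way to its product bond order at the transition state, and C9-C2 has covered 12% of the way to its product bond order. On average the two forming bonds stand at 16% of their change in bond order. The bonds present from the start carry a bond order of 1.34 for C4-N5, a bond order of 2.61 for C6-C2 and a bond order of 1.40 for N5-C9. The two forming bonds show a synchronicity of 0.79 at the transition state. The blind forecast that the transition state would be early holds: the saddle point is early.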